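`O=C(C(F)(F)F)[C:2]#[N+:8][S-:6].O=S(=O)(c1ccc(Cl)cc1)[C:1]#[N:4]`

I start with what is drawn. In one molecule, C2 carries a carbonyl group, and the carbon of that carbonyl carries a trifluoromethyl group. C2 is triply bonded to N8. N8 has a positive formal charge and is bonded to S6, which has a negative formal charge. So C2, N8 and S6 form one chain. In the other molecule, C1 carries a sulfonyl group, and the sulfur of that group carries a benzene ring with a chlorine on it. C1 is triply bonded to N4, and N4 carries nothing else. That is all I need from the two molecules. Now I write the whole step down: `O=C(C(F)(F)F)[C:2]#[N+:8][S-:6].O=S(=O)(c1ccc(Cl)cc1)[C:1]#[N:4]>>O=C(C(F)(F)F)[c:2]1[n:8][s:6][c:1](S(=O)(=O)c2ccc(Cl)cc2)[n:4]1`. As drawn, from left to right, this step is a 1,3-dipolar cycloaddition of a nitrile sulfide to a nitrile.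

I go through the labels in the product. C2 is bonded to N8 and to N4. S6 is bonded to N8 and to C1. C1 is bonded to N4. So the loop is closed, and I walk round it: C2, N8, S6, C1, N4. The product holds a five-membered ring. The carbonyl group stays on C2, and the sulfonyl group stays on C1. C2-N4 forms. S6-C1 forms. Those are the two bonds I follow.

Now I fix how I count. Energies are given in electronic energy at B3LYP-D3(BJ)/def2-SVP in the gas phase, unless something else is named, and a barrier is counted from the complex of the two partners. Bond orders are Wiberg bond orders in the IAO basis.

Where does the transition state lie? The transition state lies at 32% of the stretch of the path in which the bonds change. At that point I look at C2-N4 and S6-C1. 32% into the stretch of the path in which the bonds change, the electronic energy at B3LYP-D3(BJ)/def2-SVP in the gas phase stands at 5.5 kcal/mol above the complex of the two partners; C2-N4 is 2.25 Å long (bond order 0.21), S6-C1 is 2.54 Å long (0.25).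

How far have the bond changes come at the transition state? Judged by how far the bond changes have come at the transition state, 18% on average (under 40% early, over 60% late), the transition state is early; the per cent of the stretch says where it lies on the way, which is another measure.

How high is the barrier? The calculation gives a 5.5 kcal/mol barrier in electronic energy above the complex of the two partners at B3LYP-D3(BJ)/def2-SVP in the gas phase, and next to it stands a 7.0 kcal/mol barrier in electronic energy above the complex of the two partners at ωB97M-V/def2-TZVP//B3LYP-D3(BJ)/def2-SVP in the gas phase.

The path runs in one stage.

I stay with C2, N4, S6 and C1. How long are C2-N4 and S6-C1 toward the close of the stretch? 97% into the stretch of the path in which the bonds change, the electronic energy at B3LYP-D3(BJ)/def2-SVP in the gas phase stands at 42.4 kcal/mol below the complex of the two partners; C2-N4 is 1.41 Å long (bond order 1.18), S6-C1 is 1.85 Å long (1.07). At 97% of that stretch the path is not yet at its end: the energy there lies 11.6 kcal/mol above the minimum at the product end of the path. The step has a reaction energy in electronic energy between the minima at the two ends of the path at B3LYP-D3(BJ)/def2-SVP in the gas phase that comes to -54.0 kcal/mol. B3LYP-D3(BJ)/def2-SVP puts this step's reaction energy too high: on the same geometries ωB97M-V/def2-TZVP gives -64.5 kcal/mol.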